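Which bonds have to be made and broken in `CCOC(=O)[C:3]1=[CH:7][CH:4]=[CH:1]C[CH2:9]1>>CCOC(=O)[C:3]1=[CH:9]C[CH2:1][CH:4]=[CH:7]1`, and how far does its barrier depend on the kind of calculation?

H9-C1 has to form and H9-C9 has to break. The step drawn here, read from left to right, is a [1,5]-sigmatropic hydrogen shift.

Take the reactant, `CCOC(=O)[C:3]1=[CH:7][CH:4]=[CH:1]C[CH2:9]1`, as your starting point. It is a six-membered carbon ring, a cyclohexadiene, with an ethyl ester group on C3. Going round the ring from C3, you meet C7, C4, C1, an unlabelled methylene carbon and C9, which closes the ring back onto C3. As drawn, C3-C7 and C4-C1 are the two ring double bonds, and the single bond C7-C4 joins them into a conjugated diene. The ester group therefore stands on one end of that diene. C7, C4 and C1 each bear one hydrogen. C9 is a methylene carbon that bears H9 and another hydrogen.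

Four other bonds change order in the same step. C9-C3 rises to a double bond and C7-C4 rises to a double bond, while C3-C7 drops to a single bond and C4-C1 drops to a single bond. All the reacting carbons lie on the chain C9, C3, C7, C4, C1. The two ends of that chain, C9 and C1, are each bonded to the unlabelled methylene carbon, which appears in none of these changes.

The product, `CCOC(=O)[C:3]1=[CH:9]C[CH2:1][CH:4]=[CH:7]1`, has a new conjugated diene in the same ring: the ester group on C3 now stands on an inner carbon of the diene, C9 bears one hydrogen, and C1 is a methylene carbon bearing the former H9.

Barriers from the reactant at its lowest located minimum, in electronic energy, in the gas phase, on geometries optimised at B3LYP-D3(BJ)/def2-SVP. This step's barrier reads 44.9 kcal/mol at B3LYP/def2-SVP and 44.3 kcal/mol at B3LYP-D3(BJ)/def2-SVP, a move by -0.6 kcal/mol. The class's own record, 502 steps computed alike: a median move of -1.2 kcal/mol, eight of ten from -2.9 kcal/mol to +0.6 kcal/mol: this step lies inside that span. What to allow for on a next step of this class computed alike: 1.8 kcal/mol around the barrier at B3LYP/def2-SVP with the class's median added, as in eight of ten or more of these steps. For this step too the sum came within the allowance: 43.7 kcal/mol, 0.6 kcal/mol from its barrier at B3LYP-D3(BJ)/def2-SVP.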